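Student: Here is the step I am stuck on, `C1(=C)[C@H](C[C@H]([OH:2])[C@H]1CO)n1cc(C)c([nH]c1=O)=O.c1cn(c[n+:1]1[C:6](=O)C)C.CC(C(=O)[O-:4])C>>O=c1[nH]c(=O)n([C@H]2C[C@@H]([C@@H](CO)C2=C)[O:2][C:6](=O)C)cc1C.O=C(C(C)C)[OH:4].c1n(c[n:1]c1)C`: what does its transition state look like, and what is the barrier?

Tutor: Read the drawing before anything else. As drawn, the step is an acyl transfer from an acyl imidazolium ion to an alcohol, with a carboxylate taking the proton. Three partners stand on the left. The substrate has a five-membered carbon ring carrying a methylene group, a hydroxymethyl group and a nitrogen-linked second ring. Its reacting hydroxyl, O2-H2, stands directly on a ring carbon, and the hydroxymethyl group is unchanged on the right. The acetyl methylimidazolium holds the acetyl carbon C6 on the ring nitrogen N1, and this ion carries a positive charge. The isobutyrate carries a negative charge, drawn on O4.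

Now compare the two sides. On the right, O2 is bonded to C6 and the former H2 to O4, and N1 is a neutral ring nitrogen with no acetyl group. So O2-C6 and H2-O4 form, while C6-N1 and O2-H2 break.

That leaves three questions for the transition state. How close has O2 come to C6? What has happened to C6-N1? Where does H2 stand between O2 and O4?

The optimised structure has 1.98 Å for O2-C6 and 1.29 Å for H2-O4 and 1.49 Å for C6-N1 and 1.13 Å for O2-H2 in the transition structure. Set the breaking bonds beside the reactant, which shows a C6-N1 separation of 1.44 Å at the path's start and an O2-H2 distance of 0.99 Å at the reactant end. Then set the forming bonds beside the product, which shows O2-C6 measuring 1.35 Å at the path's product end and an H2-O4 distance of 0.98 Å at the path's product end.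

Distances are one measure, and bond orders are another. Here the Wiberg bond orders were computed with GFN2-xTB. The forming bonds carry a bond order of 0.31 for O2-C6 in the transition state and a bond order of 0.33 for H2-O4. The breaking bonds carry a bond order of 0.87 for C6-N1 and a bond order of 0.50 for O2-H2.

Now for your second question, the energy. The neural network potential OrbMol v2 provided both energies and geometries. The potential was built to copy ωB97M-V/def2-TZVPD. Every electronic energy includes a correction from a small network taught on similar steps at the potential's target DFT level. For what comes next, gas-phase electronic energy is meant, measured from the starting minimum; in that minimum the molecules form one complex. The calculation arrives at a barrier of 6.0 kcal/mol. Just one starting conformer and arrangement of the partners was followed.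

And where does the step finish? Across the whole step, the computation gives a reaction energy of -21.3 kcal/mol between the two end minima, the products lying together as one complex. Electronic energies contain no zero-point energy, while a hydrogen moves in this step. A hydrogen bond that is not drawn joins a hydroxyl hydrogen that stays on its atom to a carbonyl oxygen (one bond from C6) at all three points. At the end of this path the imidazole has left the carbon; a shallow tetrahedral adduct on the way is not ruled out at the reference level.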